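In `CC(C)(F)[C:6]#[CH:1].C[BH:7]C>>CC(C)(F)/[CH:6]=[CH:1]/[B:7](C)C`, the bonds to be made are C1-B7 and C6-H7, and the bond to be broken is B7-H7: boron attaches to C1, and H7 passes from B7 to C6. One of the two molecules is a terminal alkyne with five carbon atoms and one fluorine atom. Its end carbon, C1, carries one hydrogen atom. Its inner alkyne carbon, C6, carries no hydrogen atom and is joined to a saturated carbon that bears the fluorine atom and two methyl groups. The other molecule is dimethylborane, in which B7 bears two methyl groups and H7. In the product, C1-C6 is a double bond, drawn in the (E) form; C1 now bears the dimethylboryl group, and C6 now bears the former H7.

A card (the numbers of one class's reactions, counted together) of this reaction's class rests on 32 reactions that we have computed ourselves; each is, as drawn, a hydroboration of an alkyne by a free monomeric borane, boron and hydrogen adding to one side over four centres; all of them pair a terminal alkyne with dimethylborane, or methoxyethyne with catecholborane; of each the card counts the path that forms the new stereogenic double bond in the (E) form. The setting: electronic energy, ωB97M-V/def2-TZVP//B3LYP-D3(BJ)/def2-SVP, the gas phase; a barrier is measured from the separated molecules. The card's barriers have a median of 1.6 kcal/mol; eight of ten lie between 0.0 kcal/mol and 3.4 kcal/mol. Tried on its own members, each left out in turn, the median of the others misses the calculated barrier by 1.6 kcal/mol on the mean; 84% of these estimates lie within two kcal/mol. The other members' median gives this reaction 1.6 kcal/mol. The calculation on this reaction itself puts the barrier at 1.0 kcal/mol. This reaction's barrier falls inside the span of eight of ten of the card's barriers. Estimate and calculation lie 0.6 kcal/mol apart, the estimate too high; on the mean the card errs by 1.6 kcal/mol, so this miss is the smaller. At the saddle point, in eight of ten of the card's reactions C1-B7 measures between 1.74 Å and 1.82 Å; the card's estimate is 1.77 Å, the calculated length 1.85 Å; in eight of ten of the card's reactions C6-H7 measures between 1.85 Å and 1.97 Å; the card's estimate is 1.87 Å, the calculated length 1.98 Å; in eight of ten of the card's reactions B7-H7 measures between 1.23 Å and 1.25 Å; the card's estimate is 1.25 Å, the calculated length 1.23 Å.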